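Student: What has to happen to the bonds in `C[CH2:7][CH2:2][C:3](=O)ON>>C[CH:7]=[CH2:2].NO[CH:3]=O`?

Tutor: C3-H7 has to form, C7-H7 and C2-C3 have to break, and C2-C7 rises to a double bond. Sorted by what happens to the bonds, this step stands with steps that start from one molecule, from two public data sets, recomputed at one level, in which likewise a carbon-hydrogen bond forms, a carbon-carbon bond breaks, a carbon-hydrogen bond breaks and a carbon-carbon single bond becomes a double bond. The class takes in which changing bonds share an atom and leaves out all else in a structure; in size the members go up to 10 non-hydrogen atoms.

Now look at the drawing. The reactant is one open chain: a methyl group on C7, then C2, then the carbonyl carbon C3. Besides its carbonyl oxygen, C3 bears a second oxygen, and that oxygen carries an amino group through an oxygen-nitrogen bond. C7 is a methylene carbon, holding H7 and one further hydrogen beside its methyl group. C2 is a methylene carbon as well, with two hydrogens, and it links C7 to C3. H7 stands on the carbon two bonds away from C3, and the drawn reactant has no bond between C7 and C3. At the saddle point the reacting atoms C2, C3, C7 and H7 form a ring of four atoms. The one molecule gives two. In propene, the new double bond joins C2, now bearing two hydrogens, to C7, now bearing the methyl group and one hydrogen. In the formyl ester of hydroxylamine, C3 bears the former H7 in the place of C2.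

Both barriers count from the minimum at the reactant end of the path, at B3LYP-D3(BJ)/def2-SVP in the gas phase, with geometries and harmonic frequencies of that level; in this class one molecule passes through the saddle point. A barrier with zero-point energy is the electronic barrier plus the change in the energy that vibrations retain at absolute zero. The electronic barrier of this step, 96.5 kcal/mol, becomes 92.5 kcal/mol with zero-point energy: the correction amounts to -4.0 kcal/mol. In the 270 steps counted for this class the median correction is -3.7 kcal/mol, four in five from -5.7 kcal/mol to -2.9 kcal/mol; this step's correction lies inside that range. Taking 3.7 kcal/mol off the electronic barrier of each of these steps gave the one with zero-point energy to within 2.0 kcal/mol in at least four cases in five: the margin to keep. Here: 92.8 kcal/mol with the median correction, 92.5 kcal/mol by the calculation: 0.3 kcal/mol apart, inside the margin.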